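On seeing the reaction `N[C:9](N)=[N:8]O.C=[CH:4]C>>C=[C:4](C)[C:9](N)(N)[NH:8]O`, the forecaster pictured a four-centre addition of a vinylic carbon-hydrogen bond across a carbon-nitrogen double bond. Partner A is `C=[CH:4]C`, which bears H4 and C4, and partner B is `N[C:9](N)=[N:8]O`, which bears N8 and C9.

As drawn, C4 is the central carbon of the propene, joined to a methyl group and to a methylene end, and it also carries H4. C9 carries two amino groups and is doubly bonded to N8, which in turn carries the hydroxyl group. C4-C9 and H4-N8 are the two bonds that form, C4-H4 breaks, and C9-N8 drops to a single bond. The hydrogen has to travel from carbon to nitrogen while the two heavy atoms join.

The forecaster reasoned that a hydrogen moving within a ring of the four atoms C4, H4, N8 and C9 could not keep the breaking and forming orbitals well aligned. It judged that the vinylic C4-H4 bond was strong, with no neighbouring heteroatom to activate the hydrogen. It reasoned that the two amino groups on C9 would donate into the carbon-nitrogen double bond, and that C9 would then be less electrophilic and the pi bond more reluctant to break. The hydroxyl group on N8 was thought to lower the basicity of that nitrogen slightly, and the forecaster thought that the transfer of H4 would gain no strong help from it. The forecaster concluded that each of these features would weigh on the barrier. It expected the overall change to be roughly thermoneutral to endothermic, because a strong vinylic bond and a conjugated pi bond would be traded for two new single bonds. From that balance the forecaster inferred a late transition state, which should have C4-C9 already short and H4 largely transferred to N8.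

What follows is electronic energy at ωB97M-V/def2-TZVP on geometries from B3LYP-D3(BJ)/def2-SVP in the gas phase wherever nothing else is named, with each barrier counted from the separated molecules. The energy of the step can be taken apart by asking what each molecule pays to change its shape. For the propene side, the calculation assigns 85.1 kcal/mol of electronic energy to distort partner A into its transition-state shape at B3LYP-D3(BJ)/def2-SVP in the gas phase. The hydroxyguanidine side needs 12.1 kcal/mol of electronic energy to distort partner B into its transition-state shape at B3LYP-D3(BJ)/def2-SVP in the gas phase. Against these two costs stands an electronic interaction energy of -30.1 kcal/mol between the two distorted partners at the transition state at B3LYP-D3(BJ)/def2-SVP in the gas phase. The 85.1 kcal/mol of electronic energy to distort partner A, the 12.1 kcal/mol of electronic energy to distort partner B and the electronic interaction energy of -30.1 kcal/mol between them add up to the barrier of 67.1 kcal/mol in electronic energy above the separated molecules at B3LYP-D3(BJ)/def2-SVP in the gas phase. The climb of the step as a whole comes out as a barrier of 71.0 kcal/mol in electronic energy above the separated molecules at ωB97M-V/def2-TZVP//B3LYP-D3(BJ)/def2-SVP in the gas phase. The blind forecast of 55.0 kcal/mol for the barrier in electronic energy above the separated molecules at ωB97M-V/def2-TZVP//B3LYP-D3(BJ)/def2-SVP in the gas phase was 16.0 kcal/mol too low.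

Geometry is the next question, beginning with the bond that joins the two partners. The optimised structure has C4-C9 at 2.59 Å at the transition state. The forecast of 2.05 Å for C4-C9 was 0.54 Å too short.

The other new bond belongs to the migrating hydrogen. On the nitrogen side, the computed geometry shows H4-N8 at 1.08 Å. The forecast of 1.30 Å for H4-N8 was 0.22 Å too long.

The bond that is given up completes the set of distances, running from C4-H4 at 1.10 Å at the reactant end of the path to C4-H4 at 1.95 Å at the transition state. The motion across the top of the path carries a single imaginary frequency of 891i cm-1. Of the stretching of the three forming and breaking bonds in the imaginary mode, C4-H4 makes up 79%. The path has a single stage.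

Lengths alone leave open how far each change has run, and bond orders speak to that. Bond orders are Wiberg bond orders in the IAO basis and charges are IAO charges, at B3LYP-D3(BJ)/def2-SVP. The calculation assigns a bond order of 0.11 for C4-C9 at the transition state and a bond order of 0.68 for H4-N8. The two remaining bonds stand at a bond order of 0.17 for C4-H4 and a bond order of 1.13 for C9-N8. C4-C9 has covered 11% of the way to its product bond order. H4-N8 has covered 74% of the way to its product bond order. C4-H4 has covered 82% of the way to its product bond order. On average the three forming and breaking bonds stand at 56% of their change in bond order. The blind forecast that the transition state would be late does not hold: the transition state is central.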